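Begin at the reactant end of the path, before any bond has started to change. Take the reaction as drawn: `C[N:7]1[C:9](=[O:2])[C:4](=[O:1])[CH:10]=[C:8]1c1ccc(-c2ncco2)cc1>>C/[N:7]=[C:8](\c1ccc(-c2ncco2)cc1)[CH:10]=[C:4]=[O:1].[C-:9]#[O+:2]`. The step drawn here, read from left to right, is a loss of carbon monoxide from a pyrrole-2,3-dione to an imidoylketene.

Look at the left-hand side. What do you have in front of you? One molecule, `C[N:7]1[C:9](=[O:2])[C:4](=[O:1])[CH:10]=[C:8]1c1ccc(-c2ncco2)cc1`, built around a ring of five atoms: N7, C9, C4, C10 and C8. Walk around that ring with me. N7 carries a methyl group and is bonded to C9 and to C8. C9 carries O2 as a carbonyl oxygen, and C4 carries O1 in the same way. The two carbonyl carbons are neighbours in the ring, joined by C9-C4. C10 carries one hydrogen and is joined to C8 by a double bond. And C8? It bears the aryl group: a benzene ring whose para position holds an oxazole ring, attached through the carbon that stands between that ring's nitrogen and oxygen. The benzene ring and the oxazole ring appear unchanged on the right-hand side.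

Now turn to that right-hand side. How many molecules do you count? Two: `C/[N:7]=[C:8](/[CH:10]=[C:4]=[O:1])c1ccc(-c2ncco2)cc1` and `[C-:9]#[O+:2]`. So what has to happen between the ends? Two bonds break, N7-C9 and C9-C4, and no bond forms. These are the two ring bonds that hold C9. Once both are gone, C9 leaves with O2 as carbon monoxide, and C9-O2 ends as the triple bond of that molecule. What remains of the ring is an open chain.

Follow that chain from the nitrogen end. N7 still carries its methyl group, and N7-C8 rises to a double bond. C8 still carries the aryl group, and C10-C8 drops to a single bond. C10 keeps its hydrogen, and C4-C10 rises to a double bond. C4 keeps O1, and the chain ends there, with C4 double-bonded to both C10 and O1.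

The calculation followed a path from the saddle point down to both ends. Where on the way from left to right does that saddle point lie, and how far have N7-C9 and C9-C4 come there?

Energies are electronic, at B3LYP-D3(BJ)/def2-SVP in the gas phase, counted from the minimum at the reactant end of the path; how far a bond has come means the share made of its change in Wiberg bond order between the path's two ends. This step's barrier is 45.5 kcal/mol and its reaction energy +38.3 kcal/mol. The saddle point in numbers: N7-C9 2.08 Å (bond order 0.33) and C9-C4 2.30 Å (bond order 0.23). On the mean the two breaking bonds have come 73% of their way at the saddle point; the 49 steps of its class computed alike show a median of 75%, eight of ten between 71% and 78%: this step lies inside that span. Halved at the median of their reaction energies, +39.7 kcal/mol, these steps show a median of 73% at the saddle points of the less uphill half and of 75% in the other half: in this class the bonds have come less far at the saddle points of the less uphill steps; this step is of the less uphill half. Its class beside two others computed alike, in the order of their median reaction energies; each gives that median and the median of how far the bonds have come at the saddle points: a Diels-Alder reaction, 3,848 steps: -34.9 kcal/mol, 35%; a [2+2] cycloaddition of a ketene with an alkene to a cyclobutanone, 53 steps: -28.4 kcal/mol, 41%; this step's class, 49 steps: +39.7 kcal/mol, 75%. Within 4 points of the median of this step's class: there lie eight of ten or more of its steps, and so much a next step of the class has to allow for; less far the less uphill that next step is. B3LYP-D3(BJ)/def2-SVP puts this step's reaction energy too high: on the same geometries ωB97M-V/def2-TZVP gives +28.9 kcal/mol. At ωB97M-V/def2-TZVP the median reaction energy for this step's class would be about +31 kcal/mol in place of +39.7 kcal/mol.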